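`C[C:8](=O)[O:4]/[C:3](C)=[CH:9]\[C:1](C)=[N:7]\C(F)(F)F`

The starting material carries an acetyl group on O4, a trifluoromethyl group on N7, and one methyl group each on C3 and C1: `C[C:8](=O)[O:4]/[C:3](C)=[CH:9]\[C:1](C)=[N:7]\C(F)(F)F>>C[C:8](=O)[N:7](C(F)(F)F)/[C:1](C)=[CH:9]\[C:3](C)=[O:4]`. The step drawn here, read from left to right, is a 1,5-shift of an acyl group from oxygen to nitrogen. The reactant is an enol acetate linked to an imine: O4 sits on C3, C3 is doubly bonded to C9, a carbon with one hydrogen, C9 is singly bonded to C1, and C1 is doubly bonded to N7. The acyl carbon C8 passes from O4 to N7: N7-C8 forms and O4-C8 breaks. In the chain between those two heteroatoms, C3-O4 rises to a double bond, C9-C3 drops to a single bond, C1-C9 rises to a double bond and N7-C1 drops to a single bond. In the product, C3 is a ketone carbon bearing its methyl group, and N7 is an amide nitrogen bearing three carbons: C8, C1 and the carbon of the trifluoromethyl group. The structures are the gas-phase ones throughout, and a solvent model is laid on them in single-point calculations; all barriers rest on electronic energies from B3LYP-D3(BJ)/def2-SVP; as its zero a barrier has the reactant at its lowest located minimum. This step's barrier is 12.5 kcal/mol in the gas phase and 13.0 kcal/mol in a conductor-like polarizable continuum model of acetonitrile: the change of medium shifts the barrier by +0.5 kcal/mol. Looking at all 155 counted steps of this class, the median of the shifts is -1.8 kcal/mol, and -2.9 kcal/mol to -0.5 kcal/mol is the span of eight in ten; this step belongs to those counted and lies above that span. Turning to a further step of this class, take 1.8 kcal/mol off its barrier in the gas phase to estimate the one in the conductor-like model of acetonitrile, the margin being 1.3 kcal/mol, the span's greatest distance from the median; such a margin leaves the continuum model's own error aside; at 1.3 kcal/mol the margin is over half of the median's 1.8 kcal/mol: the rule says which way the barrier shifts rather than how far. On the present step 12.5 kcal/mol less 1.8 kcal/mol comes out at 10.7 kcal/mol; computed in the conductor-like model of acetonitrile, the barrier is 13.0 kcal/mol, a distance of 2.3 kcal/mol, outside the margin; without the 1.8 kcal/mol of the rule the gap is 0.5 kcal/mol, the smaller of the two: here the 1.8 kcal/mol takes the estimate further off.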